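I begin with the drawings. One molecule stays fixed: `C[CH:7]=[C:2]=O`, with a methyl group on C7. Its partner carries the change: `O=[C:4]=[CH:5]F` in the fluoro member and `CC(C)[CH:5]=[C:4]=O` in the isopropyl member. So the varied group sits on C5, and nothing else differs. I mark that position. C5 is a reacting atom. It takes on a new bond to C2. Its neighbour C4 reacts too, and takes on a new bond to C7. C7-C4 forms. C2-C5 forms. C7-C2 drops to a single bond. C5-C4 drops to a single bond as well. The product is a four-membered ring with two carbonyl groups. The group under study therefore ends up directly on that ring.

Before any number, I ask what the structures alone would suggest. The forecaster reasoned that the contact of C7 with C4 would decide the barrier. It reasoned that fluorine would pull electron density from the cumulene and make C4 a better acceptor. It expected the small fluorine to leave the approach of C5 to C2 unhindered. The forecaster thought that the isopropyl group would donate electrons and make C4 a poorer acceptor. It expected that branched group to obstruct the approach of C5 to C2. The forecaster concluded that the fluoro member would have the lower barrier. It also guessed the size of the gap.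

The level is ωB97M-V/def2-TZVP//B3LYP-D3(BJ)/def2-SVP in the gas phase and the energies are given in electronic energy, unless something else is named; a barrier is counted from the separated molecules. On the order of the two members: the blind forecast that the fluoro member would have the lower barrier holds: the barrier in electronic energy above the separated molecules at ωB97M-V/def2-TZVP//B3LYP-D3(BJ)/def2-SVP in the gas phase for the fluoro member, 7.8 kcal/mol, is lower than that for the isopropyl member, 18.4 kcal/mol. As for the size of the gap, the blind forecast of 4.0 kcal/mol for the gap by which the fluoro member would lie below the other, both barriers taken in electronic energy above the separated molecules at ωB97M-V/def2-TZVP//B3LYP-D3(BJ)/def2-SVP in the gas phase, came out 6.6 kcal/mol too small. I fix the result in one line: the barrier in electronic energy above the separated molecules at ωB97M-V/def2-TZVP//B3LYP-D3(BJ)/def2-SVP in the gas phase of the fluoro member lies 10.6 kcal/mol below that of the isopropyl member.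

Now I open the two transition states. Charges are IAO charges and bond orders are Wiberg bond orders in the IAO basis, at B3LYP-D3(BJ)/def2-SVP. I take the bond on the changed atom, C2-C5, and set it beside its partner bond in each member. At the transition state of the fluoro member, C2-C5 is less advanced than C7-C4. In the other member, C7-C4 is further along than C2-C5 at the transition state of the isopropyl member. How far have the two new bonds come on average? The mean share of their change in bond order that the two forming bonds have made at the transition state of the isopropyl member, 42%, is larger than that at the transition state of the fluoro member, 33%. How evenly do they change? The synchronicity at the transition state of the fluoro member, 0.28, is smaller than that at the transition state of the isopropyl member, 0.36. Where does each transition state stand on the path? The transition state of the fluoro member is early, and the transition state of the isopropyl member is central.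

I turn to the atoms. C5 carries the changed group. I check it straight away. The charge on C5 at the transition state of the fluoro member, -0.06 e, is more positive than that at the transition state of the isopropyl member, -0.32 e. I check the fixed molecule's two reacting carbons as well. The charge on C7 at the transition state of the isopropyl member, -0.22 e, is more positive than that at the transition state of the fluoro member, -0.25 e. At its central carbon, the charge on C2 at the transition state of the isopropyl member, 0.50 e, and that at the transition state of the fluoro member, 0.50 e, are about the same.

Where does the step end? The reaction energy in electronic energy between the separate, relaxed molecules of the two sides at ωB97M-V/def2-TZVP//B3LYP-D3(BJ)/def2-SVP in the gas phase for the fluoro member, -36.2 kcal/mol, is lower than that for the isopropyl member, -29.8 kcal/mol. One more pair of barriers remains. The barrier in electronic energy above the separated molecules at B3LYP-D3(BJ)/def2-SVP in the gas phase for the isopropyl member, 14.6 kcal/mol, is higher than that for the fluoro member, 4.3 kcal/mol.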